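Notes to self, one step, two partners. The whole thing as drawn: `CC[CH:3]=[N+:1]=[N-:6].CN(C)C(=O)[C:5]#[N:4]>>CC[C@H:3]1[N:1]=[N:6][N:4]=[C:5]1C(=O)N(C)C`. Start with what sits where. In `CC[CH:3]=[N+:1]=[N-:6]`, C3 carries an ethyl group and one hydrogen and is double bonded to N1. N1 has the formal plus charge, and N6, at the end of the chain, has the formal minus charge and nothing else on it. In `CN(C)C(=O)[C:5]#[N:4]`, C5 carries the dimethylamide group through its carbonyl carbon and is triple bonded to N4, and N4 has nothing else on it. So the two ends of the diazo unit are C3 and N6, and the two atoms of the cyano group are C5 and N4.

The step drawn here, read from left to right, is a 1,3-dipolar cycloaddition of a diazo compound to a cyano group.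

The product `CC[C@H:3]1[N:1]=[N:6][N:4]=[C:5]1C(=O)N(C)C` holds a five-membered ring. Going round it from C3: N1, N6, N4, C5, and back to C3. Two bonds form, C3-C5 and N6-N4. C3-N1 drops to a single bond. C5-N4 is triple in `CN(C)C(=O)[C:5]#[N:4]` and double in `CC[C@H:3]1[N:1]=[N:6][N:4]=[C:5]1C(=O)N(C)C`. The ethyl group stays on C3, and the dimethylamide group stays on C5.

For all that follows, the level is B3LYP-D3(BJ)/def2-SVP in the gas phase, the energies are given in electronic energy and a barrier is counted from the complex of the two partners, unless something else is named. The bond orders are of Wiberg's kind, in the IAO basis.

Look at C3-C5 and N6-N4: at 3% of the stretch of the path in which the bonds change, the electronic energy at B3LYP-D3(BJ)/def2-SVP in the gas phase is 7.8 kcal/mol above the complex of the two partners, with C3-C5 at 2.60 Å (bond order 0.08), N6-N4 at 2.80 Å (0.04).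

Where does the transition state lie on that stretch? In the calculation, the transition state lies at 42% of the stretch of the path in which the bonds change. How high does it stand? The climb comes out as a barrier of 13.7 kcal/mol above the complex of the two partners, in electronic energy at B3LYP-D3(BJ)/def2-SVP in the gas phase. Beside it stands a barrier of 15.6 kcal/mol above the complex of the two partners, in electronic energy at ωB97M-V/def2-TZVP//B3LYP-D3(BJ)/def2-SVP in the gas phase.

Which of the two new bonds has come further at the transition state? At the transition state, C3-C5 is further along than N6-N4. How far have the two forming bonds come there on average? Early or late is judged here by the bond orders: on average the two forming bonds have come 31% of their way at the transition state (early under 40%, late over 60%), which makes it early; the place on the way, in per cent of the stretch, is a second measure.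

Do C3-C5 and N6-N4 change together, or one after the other? Along the path N6-N4 lags behind C3-C5. Where does each one reach half of its change? C3-C5 reaches half of its change at 46% of the stretch of the path in which the bonds change, and N6-N4 reaches half of its change at 67% of that stretch. The path runs in one stage.

Now the same two pairs of atoms, C3 with C5 and N6 with N4, once more: at 74% of the stretch of the path in which the bonds change, the electronic energy at B3LYP-D3(BJ)/def2-SVP in the gas phase is 1.8 kcal/mol above the complex of the two partners, with C3-C5 at 1.59 Å (bond order 0.87), N6-N4 at 2.02 Å (0.58).

From the point at 74% of that stretch the energy has 13.1 kcal/mol yet to fall to the minimum at the product end of the path. The step carries a -11.3 kcal/mol reaction energy between the minima at the two ends of the path, in electronic energy at B3LYP-D3(BJ)/def2-SVP in the gas phase.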